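Bonds to make and bonds to cut back, labels as in `[CH:1]#[N+:8][NH-:5].C[C:7]#[C:9]C#N>>C[c:7]1[cH:1][n:8][nH:5][c:9]1C#N`: C1-C7 and N5-C9 are the new ones, while C1-N8 and C7-C9 each start as drawn triple bonds and end as double bonds in a Kekulé drawing of the product. The step drawn here, read from left to right, is a 1,3-dipolar cycloaddition of a nitrile imine to an alkyne.

The nitrile imine `[CH:1]#[N+:8][NH-:5]` is a chain of three heavy atoms: C1 bears one hydrogen and is triple-bonded to N8, N8 carries the formal plus charge, and N5 carries the formal minus charge and one hydrogen. C1 and N5 are the two ends of the chain, and N8 is its middle atom. The alkyne `C[C:7]#[C:9]C#N` has its reacting triple bond between C7 and C9. C7 bears a methyl group and C9 bears a cyano group. The cyano group's own triple bond is a bystander and stands unchanged in the product. The two alkyne carbons carry different groups, which leaves two ways of pairing the ends, and the drawn step takes one of them: C1 goes to the methyl-bearing C7, N5 to the cyano-bearing C9. N8-N5 is a single line in the reactant and in that Kekulé drawing. Nothing leaves, and every atom of both reactants ends up in one molecule. At the saddle point, the reacting atoms form a ring of five atoms.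

The product `C[c:7]1[cH:1][n:8][nH:5][c:9]1C#N` has a new five-membered ring, a pyrazole, closed by C1-C7 and N5-C9, with the formal charges gone.

Electronic energies in the gas phase, barriers from the separated molecules; both levels on geometries from B3LYP-D3(BJ)/def2-SVP. This step's barrier is 10.2 kcal/mol at M06-2X/def2-TZVP and 9.2 kcal/mol at ωB97M-V/def2-TZVP: it moves by -1.0 kcal/mol. In its class, 103 steps computed alike, the same change comes to -1.5 kcal/mol in the median and to between -2.1 kcal/mol and -1.1 kcal/mol in eight of ten: this step lies over the upper end of that span. A next step of this class computed alike: its barrier at M06-2X/def2-TZVP plus the class's median, give or take 0.6 kcal/mol, is what to expect at ωB97M-V/def2-TZVP: it held in eight of ten or more of these steps. For this step the sum is 8.7 kcal/mol and the barrier at ωB97M-V/def2-TZVP 9.2 kcal/mol: 0.5 kcal/mol apart, within the allowance; the allowance is the longer of the span's two sides, so a step beyond the span's nearer end can still lie within the allowance; taken as it is, the barrier at M06-2X/def2-TZVP misses that at ωB97M-V/def2-TZVP by 1.0 kcal/mol; this step is one of the 103 steps counted.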